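The structures as drawn put a carbonyl group and a pyridine ring on neighbouring atoms of one carbocycle: `O=[C:9]1[CH2:6][CH2:8][C@@H:3]1c1ccccn1>>O=[C:9]=[CH2:6].c1ccc([CH:3]=[CH2:8])nc1`. The step drawn here, read from left to right, is a [2+2] cycloreversion of a cyclobutanone to a ketene and an alkene.

The reactant `O=[C:9]1[CH2:6][CH2:8][C@@H:3]1c1ccccn1` is a four-membered ring of four carbon atoms, which run C9, C6, C8, C3 around the ring. C9 is the carbonyl carbon and bears the oxygen outside the ring. C6 and C8 are methylene carbons, each with two hydrogens and no other substituent. C3 bears one hydrogen and the pyridine ring, which is joined through the pyridine carbon next to its nitrogen. The pyridine nitrogen therefore stands two bonds from C3. The pyridine ring carries no further substituent, and none of its atoms is labelled in the drawn reaction. C3 is the one stereocentre of the reactant, and it stands directly beside the carbonyl carbon.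

Two ring bonds break: C6-C8, between the two methylene carbons, and C3-C9, between the carbon with the pyridine ring and the carbonyl carbon. These two bonds lie opposite each other in the ring and share no atom. The remaining two ring bonds are those that change order: C6-C9 rises to a double bond, and C8-C3 rises to a double bond. The new molecules are the ketene `O=[C:9]=[CH2:6]`, in which C9 bears the oxygen and C6 its two hydrogens, and the alkene `c1ccc([CH:3]=[CH2:8])nc1`, in which C3 bears its hydrogen and the pyridine ring and C8 is a methylene end. The carbonyl group and the pyridine ring now stand in separate molecules, and C3 has lost its stereocentre.

Both barriers are electronic energies in the gas phase, counted from the reactant at its lowest located minimum, on geometries from B3LYP-D3(BJ)/def2-SVP. +4.5 kcal/mol: by so much this step's barrier moves from B3LYP-D3(BJ)/def2-SVP, 48.6 kcal/mol, to ωB97M-V/def2-TZVP, 53.1 kcal/mol. The 43 steps of its class computed alike show +5.6 kcal/mol in the median for that change, eight of ten between +4.2 kcal/mol and +8.9 kcal/mol: this step lies inside that span. A next step of this class computed alike: its barrier at B3LYP-D3(BJ)/def2-SVP plus the class's median, give or take 3.3 kcal/mol, is what to expect at ωB97M-V/def2-TZVP: it held in eight of ten or more of these steps. For this step too the sum came within the allowance: 54.2 kcal/mol, 1.1 kcal/mol from its barrier at ωB97M-V/def2-TZVP; with nothing added the two barriers lie 4.5 kcal/mol apart; this step is itself among the 43 steps counted.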